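On seeing `C[Si:7](C)(C1CC1)[CH2:5][C:4]#[N:3]>>C[Si:7](C)(C1CC1)[N:3]=[C:4]=[CH2:5]`, the forecaster thought of silicon as the migrating group.

As drawn, from left to right, this step is a 1,3 shift of silicon from carbon to nitrogen in alpha-silyl nitriles.

What can be read off the drawing? On the left, Si7 carries two methyl groups, a cyclopropyl ring and the methylene carbon C5. C5 is joined to the cyano carbon C4, and C4 is tied to N3 by a triple bond. On the right, Si7 sits on N3, and the chain of N3, C4 and C5 is drawn with two consecutive double bonds. So Si7-C5 breaks and Si7-N3 forms in the same step. The C4-N3 triple bond drops to a double bond, and C5-C4 rises to a double bond. The cyclopropyl ring and the two methyl groups stay on silicon on both sides.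

What should the saddle point look like? The forecaster pictured silicon bridging C5 and N3, with C4 as a further corner of the arrangement. Both silicon bonds should be partial at that point.

How high should the barrier be? The forecaster argued that so tight an arrangement would demand partial heterolysis of the silicon-carbon bond. It judged that the climb should stay beneath the cost of cleaving that bond outright.

Where on the path should the saddle point lie? The forecaster assumed that the product would lie only mildly above the reactant in energy. It concluded that the transition state should sit near the middle of the path.

How long should the two bonds be? The forecaster expected Si7-C5 to be stretched from its normal length. It reasoned that Si7-N3 would still be long. It thought that Si7-N3 should be the shorter of the two, given nitrogen's smaller size and a more ionic interaction.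

The calculation starts with the bond that breaks. The path opens with Si7-C5 measuring 1.92 Å at the reactant end of the path. At the saddle point the optimised structure has Si7-C5 measuring 2.53 Å at the transition state. The forecast of 2.25 Å for Si7-C5 turned out 0.28 Å too short.

The bond to nitrogen comes next. The path closes with Si7-N3 measuring 1.77 Å at the product end of the path. The saddle point has Si7-N3 measuring 2.26 Å at the transition state. The forecast of 2.10 Å for Si7-N3 turned out 0.16 Å too short.

Bonding at the saddle point is the next matter, and the bond orders are of Wiberg's kind, in the IAO basis and the charges are IAO charges, at B3LYP-D3(BJ)/def2-SVP. The two silicon contacts show a bond order of 0.21 for Si7-N3 at the transition state and a bond order of 0.21 for Si7-C5. Along the chain, the same structure has a bond order of 1.35 for C5-C4 and a bond order of 2.31 for C4-N3. How far has each silicon bond come? Si7-N3 has covered 24% of the way to its product bond order, and Si7-C5 has covered 77% of the way to its product bond order. The two forming and breaking bonds have made 51% of their change in bond order on average. The blind forecast that the transition state would be central holds: this is a central transition state. At the transition state, Si7-N3 is less advanced than Si7-C5. The path has a single stage.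

Where does the charge sit? The reactant has Si7 with a charge of 1.13 e at the reactant end of the path and N3 with a charge of -0.26 e. The saddle point has Si7 with a charge of 1.26 e at the transition state and N3 with a charge of -0.39 e.

That leaves the energy. Unless something else is named, barriers are counted from the minimum at the reactant end of the path and given in electronic energy, in the gas phase, at ωB97M-V/def2-TZVP//B3LYP-D3(BJ)/def2-SVP. Between the two ends, the step carries a reaction energy that comes to 9.1 kcal/mol in electronic energy between the minima at the two ends of the path at ωB97M-V/def2-TZVP//B3LYP-D3(BJ)/def2-SVP in the gas phase. The climb to the saddle point comes out as a barrier of 52.6 kcal/mol in electronic energy above the minimum at the reactant end of the path at ωB97M-V/def2-TZVP//B3LYP-D3(BJ)/def2-SVP in the gas phase. The blind forecast of 31.0 kcal/mol for the barrier in electronic energy above the minimum at the reactant end of the path at ωB97M-V/def2-TZVP//B3LYP-D3(BJ)/def2-SVP in the gas phase turned out 21.6 kcal/mol too low.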